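On seeing `[nH]1c(nc(c(Cc2c(ccc3ccccc32)O)c1=O)-c1ccccc1)NC[C:1]#[CH:3].Fc1ccc(C[N:4]=[N+:8]=[N-:6])cc1>>c1c2c(cccc2)c(Cc2c([nH]c(nc2-c2ccccc2)NC[c:1]2[n:6][n:8][n:4]([cH:3]2)Cc2ccc(cc2)F)=O)c(c1)O` the forecaster thought of a single step that makes both new bonds together. In kind, the step is a cycloaddition of an azide to a terminal alkyne that gives the 1,4-triazole. The forecaster was shown the drawings, the changing bonds, the method and what was asked, but no number.

What has to be known before anyone can name a barrier? At the very least, what the step would have to pay for, and whether anything in either partner would change that bill. The forecaster reasoned that the main cost would be bending the nearly linear azide and the alkyne. Neither partner was thought to be strongly activated. The forecaster judged the aminomethyl group on C1 to be only a weak inductive influence. The forecaster assumed that the methylene would insulate the azide from the fluorobenzyl ring. The forecaster then took a simple azide and alkyne pair as the reference for the barrier.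

Could the large substrate alter that reference? The forecaster reasoned that its naphthol, phenyl and pyrimidinone rings could make contact with the fluorobenzyl ring at the transition state. That contact should bring the barrier down somewhat.

And would the two forming bonds match in length? The forecaster expected a mild difference between them. The forecaster reasoned that N6 should come closer to C1 because it had no substituent to carry. N4 was expected to stand farther from C3 because it had to bring its benzyl group along.

What kind of calculation stands behind the answers? The source of both geometries and energies is the neural network potential OrbMol v2. The potential approximates ωB97M-V with def2-TZVPD. A small network taught on related steps at the potential's target DFT level corrected geometries and energies alike. Gas-phase electronic energy is meant, counted from the isolated molecules.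

What separates the two sides of the step? The calculation assigns a -84.1 kcal/mol reaction energy between the isolated, relaxed molecules of both sides. And how high is the climb to the transition state? This step shows an activation barrier of 11.1 kcal/mol. The blind guess of 17.0 kcal/mol for the barrier turned out 5.9 kcal/mol too high. A single starting conformer stands behind the barrier.

How far have the bonds changed at that saddle point? GFN2-xTB gave the Wiberg bond orders and the charges. The two forming bonds show a C3-N4 bond order of 0.28 at the saddle and a C1-N6 bond order of 0.28. Beside them stand a C3-C1 bond order of 2.57, an N4-N8 bond order of 1.47 and an N8-N6 bond order of 2.07.

What distances must the new bonds reach in the end? The triazole has a C3-N4 distance of 1.35 Å at the product end of the path and a C1-N6 distance of 1.36 Å at the product end. And at the transition state itself? The computed structure shows C3-N4 at 2.11 Å at the saddle point. The guess of 2.20 Å for C3-N4 lay 0.09 Å too long. For the bond to the terminal nitrogen, the same structure has a C1-N6 length of 2.14 Å at the transition state. The guess of 2.12 Å for C1-N6 proved 0.02 Å too short.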